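The groups on the reacting carbons can be read straight off the drawing, where a chlorine and a ring carbonyl share one carbon and the alkene carbon next to it carries a nitrophenyl group: `O=[N+]([O-])c1ccc([C:3]2=[CH:9][C@H:6]3[O:11][C:8](=O)[C@:4]2(Cl)[CH:1]=[CH:5]3)cc1>>O=[C:8]=[O:11].O=[N+]([O-])c1ccc(-[c:3]2[c:4](Cl)[cH:1][cH:5][cH:6][cH:9]2)cc1`.

The step drawn here, read from left to right, is a retro-Diels-Alder loss of carbon dioxide from the bicyclic adduct of a 2-pyrone and an alkyne.

In the starting material the two bridgehead carbons are C4 and C6. Three bridges of two atoms each join them: C3 and C9, linked by a double bond; C1 and C5, also linked by a double bond; and the ring ester, C8 and O11. C8 holds the carbonyl oxygen and is bonded to C4, and O11 is the ring oxygen of the ester, bonded to C6.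

C4 has no hydrogen: it carries the chlorine and is bonded to C8, C1 and C3. C3 is the alkene carbon that holds the nitrophenyl group, whose nitro group stands para to the link. C6 carries one hydrogen and is bonded to O11, C5 and C9. C1, C5 and C9 each carry a single hydrogen.

Two bonds break in the drawing, C4-C8 and C6-O11, and no bond is drawn as forming. C4-C8 joins the chlorine-bearing carbon to the carbonyl carbon. C6-O11 joins a carbon with a hydrogen on it to the ring oxygen. Next to C4 stands C3 with its nitrophenyl group, and next to C6 stand C5 and C9, both with hydrogen only.

With those two bonds gone, C8 and O11 leave with the carbonyl oxygen as carbon dioxide, and O11-C8 rises to a double bond. The six carbons that remain, C1, C3, C4, C5, C6 and C9, already form a ring, and that ring becomes the benzene ring of the biaryl product. C4-C1, C4-C3, C5-C6 and C6-C9, drawn single on the left, gain double-bond character. C1-C5 and C3-C9, drawn double on the left, become bonds of the benzene ring. The chlorine stays on C4 and the nitrophenyl group stays on C3, so in the product these two substituents stand ortho to one another.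

A bond's progress is the share made of its change in Wiberg bond order from end to end of the path; the energies, electronic, in the gas phase, at B3LYP-D3(BJ)/def2-SVP, count from the minimum at the reactant end of the path. The step has a barrier of 13.0 kcal/mol and a reaction energy of -57.2 kcal/mol. At the saddle point C4-C8 measures 1.80 Å (bond order 0.60) and C6-O11 measures 1.88 Å (bond order 0.47). On the mean the two breaking bonds have come 39% of their way at the saddle point; the 372 steps of its class computed alike show a median of 39%, eight of ten between 36% and 41%: this step lies inside that span. Up to a reaction energy of -53.4 kcal/mol, their median, these steps make up the more downhill half, with saddle points at a median of 39%; the other half at 39%: within a point of each other: in this class the two halves do not part; this step is of the more downhill half. Three classes, computed alike and ordered by their median reaction energies, each with that median and, behind it, the median of how far the bonds have come at its saddle points: this step's class, 372 steps: -53.4 kcal/mol, 39%; a ring closure of an N-acyl nitrile imine to a 1,3,4-oxadiazole, 101 steps: -31.7 kcal/mol, 16%; a retro-Diels-Alder loss of an alkene from a bicyclooctadiene to an arene, 125 steps: -4.9 kcal/mol, 51%. Of every 100 steps of this step's class 0 have the bond in C4-C8's place further along at the saddle point, 83 the one in C6-O11's place, and in 17 the two are level or no call can be made; in this step C6-O11 is the further along. In this step's class the bonds have come within 3 points of the class's median in eight of ten or more of the steps: so much to allow for on a next step of the class. At the more reliable ωB97M-V/def2-TZVP the median reaction energy for the ring closure of an N-acyl nitrile imine to a 1,3,4-oxadiazole would be about -41 kcal/mol in place of -31.7 kcal/mol.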